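Imagine that you have nothing before you but two drawings. The forecaster thought at once of a formyl group walking along a chain of three carbons. Here is the starting structure, `[H]/N=[C:4]([CH:2]=O)/[C:5](N)=[CH:8]/C`, and here is where it ends, `C[CH:8]([CH:2]=O)[C:5](N)=[C:4]=N`. Read them with me. In the starting structure the formyl carbon C2 is bonded to the imine carbon C4. Next to C4 stands C5, which bears the amino group and is drawn with a double bond to C8, and C8 bears the methyl group. In the product C2 is bonded to C8, and C4 is drawn with double bonds on both sides, one to C5 and one to nitrogen. What has to happen, then? C2-C8 forms and C4-C2 breaks.

How would the group travel? The forecaster pictured a single shift with C2 bridging C4 and C8. The forecaster judged such a shift of a carbon group to be electronically unfavourable, so it expected a costly climb. It reasoned that the amino group on C5 would feed electron density toward C4 and C8 and would soften that cost. It thought the formyl group should migrate readily, because its carbon could take up density from the breaking bond. For the geometry, the forecaster expected C2 to stand roughly midway between C4 and C8 with both partial bonds stretched out. The saddle point itself should, in the forecaster's view, be central.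

Now to the calculation, geometry before energy. The reacting atoms C2, C4, C5 and C8 form a ring of four atoms at the transition state, and the optimised saddle point has a single imaginary frequency of 664i cm-1. How close has C2 come to its new partner? The saddle point shows a C2-C8 distance of 1.72 Å at the transition state, and you can set that against a C2-C8 distance of 1.52 Å at the product end of the path. On this new bond, the blind forecast of 2.15 Å for C2-C8 at the transition state came out 0.43 Å too long. And the old bond? It starts from a C4-C2 distance of 1.52 Å at the reactant end of the path, and in the saddle-point structure you find a C4-C2 distance of 1.70 Å at the transition state. The forecast of 2.20 Å for C4-C2 came out 0.50 Å too long.

Lengths are one way to look at a bond, bond orders another. A word on definitions: the bond orders are of Wiberg's kind, in the IAO basis and the charges are IAO charges, at B3LYP-D3(BJ)/def2-SVP. Around the ring you meet C2-C8 with a bond order of 0.71 at the transition state and C4-C2 with a bond order of 0.68. The two bonds of the carbon chain come out as C4-C5 with a bond order of 1.08 and C5-C8 with a bond order of 1.08. How far along is each of the two main changes? By this count C2-C8 stands at 73% of its change in bond order, while C4-C2 stands at 30% of its change in bond order. You can also ask for the mean: on average the two forming and breaking bonds stand at 52% of their change in bond order. As for where the saddle point lies on the path, the blind forecast that the transition state would be central holds: the transition state is central.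

That leaves the height of the climb. You need the convention for it: barriers are counted from the minimum at the reactant end of the path; unless something else is named they are given in electronic energy, in the gas phase, at ωB97M-V/def2-TZVP//B3LYP-D3(BJ)/def2-SVP. How much does the choice of functional matter for this number? On the geometry's own functional you get a barrier in electronic energy above the minimum at the reactant end of the path at B3LYP-D3(BJ)/def2-SVP in the gas phase that comes to 59.6 kcal/mol. A second functional yields a barrier in electronic energy above the minimum at the reactant end of the path at M06-2X/def2-TZVP//B3LYP-D3(BJ)/def2-SVP in the gas phase that comes to 60.6 kcal/mol. The value to keep in your notes is a barrier in electronic energy above the minimum at the reactant end of the path at ωB97M-V/def2-TZVP//B3LYP-D3(BJ)/def2-SVP in the gas phase that comes to 59.8 kcal/mol. Against that value, the blind forecast of 45.0 kcal/mol for the barrier in electronic energy above the minimum at the reactant end of the path at ωB97M-V/def2-TZVP//B3LYP-D3(BJ)/def2-SVP in the gas phase came out 14.8 kcal/mol too low.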